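`COC(=O)[C@@H]1[C@@H](OC)[C@H:4]2[CH:1]=[CH:3][C@@H:2]1[C:9](=O)[O:5]2`

Start with two labelled bonds, C2-C9 and C4-O5, and look at each of them on both sides of this reaction: `COC(=O)[C@@H]1[C@@H](OC)[C@H:4]2[CH:1]=[CH:3][C@@H:2]1[C:9](=O)[O:5]2>>O=[C:9]=[O:5].COC(=O)[C@@H]1[C@@H](OC)[CH:4]=[CH:1][CH:3]=[CH:2]1`.

The step drawn here, read from left to right, is a retro-Diels-Alder loss of carbon dioxide from the bicyclic adduct of a 2-pyrone and an alkene.

What are you looking at on the left? The reactant `COC(=O)[C@@H]1[C@@H](OC)[C@H:4]2[CH:1]=[CH:3][C@@H:2]1[C:9](=O)[O:5]2` is a bicycle with C4 and C2 as its bridgeheads, and three bridges of two atoms each run between them. One bridge is C1 and C3, joined by a double bond. Another is O5 and C9, and C9 also carries a carbonyl oxygen. The third is a pair of ring carbons: the one bonded to C4 bears a methoxy group, and the one bonded to C2 bears a methyl ester. Each bridgehead also carries one hydrogen.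

Now, what happens to your two bonds? C2-C9 breaks and C4-O5 breaks, and no bond appears between atoms that were apart. Which piece leaves? C9 leaves with O5 and the carbonyl oxygen as `O=[C:9]=[O:5]`, and O5-C9 rises to a double bond.

And what remains? You are left with `COC(=O)[C@H]1[CH:2]=[CH:3][CH:1]=[CH:4][C@@H]1OC`, a cyclohexadiene with a six-membered carbon ring. Inside it, C3-C1 drops to a single bond, while C2-C3 and C1-C4 each rise to a double bond. Look at C4 and C2 once more: drawn as stereocentres in the reactant, they are alkene carbons in the product, each with its one hydrogen.

Barriers are told in electronic energy, at B3LYP-D3(BJ)/def2-SVP; every barrier is taken from the reactant at its lowest located minimum; the structures are the gas-phase ones throughout, and a solvent model is laid on them in single-point calculations.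

This step has a barrier of 32.1 kcal/mol in the gas phase and one of 30.1 kcal/mol in a conductor-like polarizable continuum model of acetonitrile: a change of -2.0 kcal/mol.

Taking the 400 counted steps of the class together, the median of the shifts is -1.8 kcal/mol, and -2.4 kcal/mol to -0.8 kcal/mol is the span of eight in ten; this step belongs to those counted and lies within that span.

If a further step of this class is in question, the barrier in the conductor-like model of acetonitrile is estimated as the one in the gas phase less 1.8 kcal/mol, the margin being 1.0 kcal/mol, the span's greatest distance from the median; what the margin covers is the shift's spread among the counted steps, not a model's error; with 1.0 kcal/mol of margin on 1.8 kcal/mol, eight cases of ten share the sign of the shift, while its size runs from -2.4 kcal/mol to -0.8 kcal/mol.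

Worked through for this step, 32.1 kcal/mol less 1.8 kcal/mol equals 30.3 kcal/mol; in the conductor-like model of acetonitrile the calculation finds 30.1 kcal/mol, so that 0.2 kcal/mol lies between the two, inside the margin; with nothing taken off the gap would be 2.0 kcal/mol. On the same geometries the more reliable ωB97M-V/def2-TZVP gives this step a gas-phase barrier of 39.4 kcal/mol.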